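The question is which bonds are made and broken in the step `CC(C)(C)O/[CH:3]=[CH:4]/[CH2:1][N:8]=[N+:5]=[N-:6]>>CC(C)(C)O[C@H:3]([CH:4]=[CH2:1])[N:6]=[N+:5]=[N-:8]`, and where that step stands in its class.

As drawn, from left to right, this step is a [3,3]-sigmatropic shift of an allylic azide (Winstein rearrangement).

The bond N6-C3 has to be made and the bond N8-C1 has to be broken. The new bond joins the terminal nitrogen of the azide group to the carbon that bears the ether oxygen. The reactant is an open chain: a tert-butoxy group is bonded through its oxygen to C3, C3 is doubly bonded to C4, and C4 is joined to the methylene carbon C1. C1 carries the azide group through N8, with N5 in the centre of that group and N6 at its end. The double bond of the reactant is drawn as the E isomer. In the product, C1-C4 rises to a double bond and C4-C3 drops to a single bond, which makes C1 the methylene end of a vinyl group on C3. C3 in the product carries a hydrogen, the tert-butoxy oxygen, the vinyl group and N6, four different groups, and it is drawn as a stereocentre. The azide group of the product is bonded through N6, with N8 at its end. The formal minus charge stands on N6 in the reactant and on N8 in the product.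

All energies are electronic energies in the gas phase; by reaction energy is meant the difference between the reactant and the product, each at its lowest located minimum; one set of geometries, optimised at B3LYP-D3(BJ)/def2-SVP, serves both levels.

From B3LYP-D3(BJ)/def2-SVP to ωB97M-V/def2-TZVP this step's reaction energy goes from 1.6 kcal/mol to 0.7 kcal/mol: the reaction energy shifts by -0.9 kcal/mol.

Over 108 counted steps of this class, the median shift is -1.6 kcal/mol, with eight of ten between -2.5 kcal/mol and -0.5 kcal/mol; this step is among those counted and lies inside that span.

For a further step in this class, the reaction energy at ωB97M-V/def2-TZVP is estimated as the one at B3LYP-D3(BJ)/def2-SVP less 1.6 kcal/mol, with a margin of 1.1 kcal/mol (how far the span above reaches from its median); it is the shift's spread that the margin measures: how near either level comes to the true value is another matter.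

This step by the rule: 1.6 kcal/mol less 1.6 kcal/mol comes to 0.0 kcal/mol; the value computed at ωB97M-V/def2-TZVP is 0.7 kcal/mol, a gap of 0.7 kcal/mol, inside the margin.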